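Student: When this azide shifts along its carbon frame, what does the molecule look like at the top of the path, and how much energy does it take to get there?

Tutor: Where between the two ends of the path does the saddle point lie, and how high is it? Let us start with the drawing: `CCOC(=O)[C:8](=[CH2:9])[CH2:2][N:5]=[N+:6]=[N-:1]>>CCOC(=O)[C:8]([CH2:9][N:1]=[N+:6]=[N-:5])=[CH2:2]`.

As drawn, from left to right, this step is a [3,3]-sigmatropic shift of an allylic azide (Winstein rearrangement). The molecules on the two sides of this step are the same, though atoms have changed places: the step is degenerate.

Now read the labels. On the left, N5 is bonded to C2, and the chain continues through N6 to N1 at its free end. C2 is attached to C8, which carries the ester group and a double bond to the methylene end C9. On the right, N1 is bonded to C9, and C2 is the methylene end. So one bond forms, N1-C9, and one breaks, N5-C2. In the drawing, C2-C8 rises to a double bond and C8-C9 drops to a single bond. The ester group stands on C8, which is neither of the two carbons that change partners.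

How long are the two carbon-nitrogen contacts at the saddle point? The optimised structure has N1-C9 at 2.05 Å and N5-C2 at 2.04 Å at the transition state.

And how much bonding do these contacts carry? Charges are IAO charges and bond orders are Wiberg bond orders in the IAO basis, at B3LYP-D3(BJ)/def2-SVP. The calculation has N1-C9 with a bond order of 0.40 at the transition state and N5-C2 with a bond order of 0.40. What about the three-carbon frame? There we find C2-C8 with a bond order of 1.41 and C8-C9 with a bond order of 1.41. The azide chain, drawn alike on both sides, shows N6-N1 with a bond order of 1.90 and N5-N6 with a bond order of 1.89.

How far has each carbon-nitrogen bond come? N1-C9 stands at 41% of its change in bond order, and N5-C2 stands at 58% of its change in bond order. Over the pair, the two forming and breaking bonds have made 50% of their change in bond order on average. That brings us to your position question: the transition state is central. The path runs in one stage.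

Now for the height. The level is ωB97M-V/def2-TZVP//B3LYP-D3(BJ)/def2-SVP in the gas phase, the energies are given in electronic energy and a barrier is counted from the minimum at the reactant end of the path, unless something else is named. The climb comes to a barrier of 26.6 kcal/mol above the minimum at the reactant end of the path, in electronic energy at ωB97M-V/def2-TZVP//B3LYP-D3(BJ)/def2-SVP in the gas phase.

Where does the step end? It closes with a reaction energy that comes to 0.2 kcal/mol between the minima at the two ends of the path, in electronic energy at ωB97M-V/def2-TZVP//B3LYP-D3(BJ)/def2-SVP in the gas phase.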